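`[C@@H:10]1([C:13](c2ccc(/C=C3\CCCN=C3c3cnccc3)c(OC)c2)=[O:5])[C@@H:3]([OH:12])[C@H:7]([OH:4])[C@@H:6]([OH:2])[C@H:9]([OH:1])[O:11]1` Start at the pyridine ring. It hangs on the imine carbon of a six-membered cyclic imine, and the ring carbon beside that imine carbon carries an exocyclic alkene out to a benzene ring. A methoxy group sits on the benzene ring next to the alkene, and across the ring from the alkene sits the ketone, with C13 double-bonded to O5. C13 is bonded to C10 of a second six-membered ring, which holds O11. That ring, C10-C3-C7-C6-C9-O11, is the moving part. C3 carries hydroxyl O12, C7 carries O4 with its hydrogen H4, C6 carries hydroxyl O2, and C9 carries hydroxyl O1 and is bonded to O11. No bond forms or breaks: this is a tetrahydropyran ring passing out of its chair. C13 on C10 is axial, O12 on C3 is axial, O4 on C7 is axial, O2 on C6 is axial and O1 on C9 is axial in the starting chair. The path starts from this chair, which need not be the lower one. Coordinates and energies are those of OrbMol v2 (a neural network potential).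

The forecaster, with only the drawing and the motion in hand, took the starting chair for the unfavourable one, with every ring substituent axial and C13 pressing across the ring against O4 and O1, while O12 and O2 clashed on the other face. Some of that strain seemed offset: hydroxyl groups on the same face could donate hydrogen bonds to each other, and O1 on C9 gained a stabilising overlap with ring oxygen O11. Twisting the ring, the forecaster reasoned, would splay those groups apart, move C13 away from O4 and O1, and let several substituents become more nearly equatorial. The price was some eclipsing along the ring, distorted hydrogen bonds and partial loss of that overlap. The barrier was judged lower than for an ordinary, comfortable chair, as the start already carried strain and the passage released some contact early, with torsional strain and stretched hydrogen bonds making up most of the cost. The end was placed a little below the start, the relief at C13 outweighing the torsional penalty and the lost hydrogen bonds. The far aryl, pyridine and imine portion was left to follow along, with only the ketone rotating to a better orientation.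

Now the calculation. A chair lies at the start and a boat-like form at the end. Barriers start from the starting form, as gas-phase electronic energy, unless noted. The path climbs to a saddle point 9.7 kcal/mol above the start in electronic energy. The path began from one initial conformer. Thermal corrections give 9.2 kcal/mol as the free energy of activation at 298 K (low modes after Grimme). The energy table also lists 3.9 kcal/mol in electronic energy for the reverse step. The second minimum sits 5.8 kcal/mol above the first in electronic energy. In free energy at 298 K, the end minus the start is 4.8 kcal/mol. The potential aims to copy ωB97M-V with def2-TZVPD. For the geometry, begin with the ring itself. At the top of the barrier the ring's puckering amplitude comes to 0.53 Å; it is 0.52 Å in the chair and 0.77 Å in the boat-like form. Then follow H4, the hydrogen on O4. The distance H4···O5 reads 3.8 Å at the top of the barrier, against 1.9 Å in the chair and 4.0 Å in the boat-like form. The contact H4···O11 moves from 3.6 Å in the chair to 3.0 Å at the top of the barrier and to 2.2 Å in the boat-like form. In the chair the distance H4···O1 is 2.9 Å, at the top of the barrier 1.9 Å, in the boat-like form 2.7 Å. The group joined through C7-O4 turns as well.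

Time to score the forecast. On the barrier in electronic energy the forecaster gave 5.0 kcal/mol, which is 4.7 kcal/mol too low. On the end minus the start in electronic energy the forecaster named -2.0 kcal/mol, which is 7.8 kcal/mol too low. This is the first leg of a ring inversion; the way on to the other chair was not computed.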